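The step is drawn as `Brc1cnc(s1)NC(NS(=O)([c:5]1sc(c([cH:9]1)C)-c1cnc(cc1)F)=O)=O.[CH3:2]>>S(=O)(=O)(NC(Nc1sc(cn1)Br)=O)[C:5]1SC(=C([C@@H:9]1[CH3:2])C)c1ccc(nc1)F`. In the substrate, C9 carries one hydrogen and is bonded to C5 and to the ring carbon that bears a methyl group. C5 carries the sulfonyl group and is bonded to the ring sulfur. The change drawn is an attack of a small carbon radical on a carbon of a five-membered aromatic ring. The methyl radical brings C2, and as drawn one bond forms, C9-C2, while none breaks. In the product, C9 holds both its hydrogen and the new methyl group, C9-C5 drops to a single bond, and the radical centre is drawn on C5, between the ring sulfur and the sulfonyl group.

The drawing leaves several matters open. How long is the forming bond at the transition state, and what has happened there to the ring bond beside it? The computed structure has C9-C2 of length 2.23 Å in the transition structure, beside C9-C5 measuring 1.39 Å at the saddle point. For the ring bond, the two sides of the step offer C9-C5 at 1.36 Å in the path's first minimum and C9-C5 at 1.50 Å in the path's last minimum. The new bond, for its part, shows C9-C2 measuring 1.54 Å in the path's last minimum.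

How high does the barrier lie, and where does the step finish? For the energies, barriers start from the isolated molecules, in gas-phase free energy (298 K and 1 atm, low modes after Grimme). The origin of coordinates and energies is OrbMol v2, which is a neural network potential. The addition of the methyl radical to C9 faces a 16.1 kcal/mol barrier. For the step as a whole, the calculation gives a reaction energy that comes to -11.2 kcal/mol between the separate, relaxed molecules of both sides. One initial conformer underlies the barrier. The potential imitates ωB97M-V in def2-TZVPD. To agree with DFT on like steps, the energy of the separated reactants was raised by four tenths of a kcal/mol.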